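`FC(F)(F)c1ccc([N:6]=[N+:9]=[N-:7])cc1.N#C[CH:5]=[CH2:2]>>N#C[C@@H:5]1[N:6](c2ccc(C(F)(F)F)cc2)[N:9]=[N:7][CH2:2]1`

`FC(F)(F)c1ccc([N:6]=[N+:9]=[N-:7])cc1.C[CH:5]=[CH2:2]>>C[C@@H:5]1[N:6](c2ccc(C(F)(F)F)cc2)[N:9]=[N:7][CH2:2]1`

Read from left to right, both reactions drawn here are of one class: each is a 1,3-dipolar cycloaddition of an azide to an alkene.

What stays the same in both reactions is the azide: a benzene ring with a trifluoromethyl group on one carbon and, on the carbon opposite, the chain of three nitrogens. N6 is the nitrogen bonded to the ring, N9 is the central nitrogen with the formal plus charge, and N7 is the terminal nitrogen with the formal minus charge. The reacting part of the alkene is alike as well: C5-C2 is the carbon-carbon double bond, C2 is a bare methylene end, and C5 carries one hydrogen and one substituent.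

In both reactions two new bonds form, N6-C5 and N7-C2, and they tie the two molecules into one ring. C5-C2 drops to a single bond, and N6-N9 drops to a single bond. No atom leaves either molecule.

The one group that changes sits on C5. In the cyano member the partner is acrylonitrile and C5 carries a cyano group; in the methyl member the partner is propene and C5 carries a methyl group. The varied group therefore stands directly on an atom that takes on a new bond, N6-C5.

Each product is a triazoline, a ring of five atoms as drawn: C5, N6, N9, N7 and C2. The aryl group stays on N6, N9 and N7 are joined by a double bond, and C2 is a methylene between N7 and C5.

A gap is called only where it is larger than 1.0 kcal/mol; all barriers here come from one level, B3LYP-D3(BJ)/def2-SVP, in the gas phase; the two barriers have one kind of zero: the separated molecules; the geometries come from B3LYP-D3(BJ)/def2-SVP for both kinds of energy, the harmonic frequencies from the same level; 298.15 K and 1 atm, ideal gas, are the conditions of the free energies; from two separated molecules a barrier in free energy also counts the free motion that is lost when the two move as one at the saddle point, which the electronic energy leaves out.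

The cyano member's barrier stands at 13.3 kcal/mol and the methyl member's at 12.2 kcal/mol in electronic energy: the methyl member has the lower one, by 1.1 kcal/mol.

In free energy one finds a barrier of 26.9 kcal/mol for the cyano member and of 25.9 kcal/mol for the methyl member; the gap, 1.0 kcal/mol, is too close to call.

Between electronic energy and free energy the two barriers move by +13.6 kcal/mol (the cyano member) and +13.7 kcal/mol (the methyl member); taken as the methyl member's barrier less the cyano member's, the gap is -1.1 kcal/mol in electronic energy and -1.0 kcal/mol in free energy, a move of 0.1 kcal/mol.

Among 490 counted pairs that 505 reactions of the class form, the sizes of the moves have these medians: 13.8 kcal/mol for a barrier, 0.5 kcal/mol for a gap; for eight of ten gaps the move is 1.0 kcal/mol or less; among the 278 pairs with a called gap in electronic energy the order is the same in free energy for 222, the other way round for none and too close to call for 56; the count holds this pair too.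

When a further pair of the class is taken up, the gap in free energy is usually found within 1.0 kcal/mol of the gap in electronic energy; a single barrier is another matter: its median move, 13.8 kcal/mol, is at least twice the gap's, 0.5 kcal/mol; none of these numbers says how accurate the harmonic treatment is.

With 0.1 kcal/mol, the move of this pair's gap lies within the 1.0 kcal/mol that eight of ten keep; the order of the two is called in electronic energy and too close to call in free energy.

How often such an estimate holds was counted on some computed cases of the class; for further cases it may hold less often.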